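`F[C:4][F:3].COC(=O)O[C:6]#[C:5]C(F)(F)F`

The carbene carbon C4 carries two fluorine atoms, one of them labelled F3, and no other substituent. In the alkyne, C6 bears the single-bonded oxygen of a methyl carbonate group, with the carbonyl carbon of that group bonded to this oxygen, and C5 bears a trifluoromethyl group. None of the three reacting carbons carries hydrogen. The reaction as drawn is `F[C:4][F:3].COC(=O)O[C:6]#[C:5]C(F)(F)F>>COC(=O)O[C:6]1=[C:5](C(F)(F)F)[C@:4]1(F)[F:3]`. As drawn, from left to right, this step is an addition of a singlet carbene to an alkyne (a cyclopropene forms). C4 is the one atom of the carbene that takes up new bonds: C4-C6 forms and C4-C5 forms in the same step. These two bonds join C4 to both ends of the alkyne, and C4, C5 and C6 make up a three-membered ring in the product. C6-C5, a triple bond in the alkyne, is a double bond in the product and stands within that ring. C4 has four bonds in the product, two to fluorine and two to carbon, where the carbene has two. Every barrier is taken from the separated molecules; the barriers told here are electronic energies, all at B3LYP-D3(BJ)/def2-SVP; the structures are the gas-phase ones throughout, and a solvent model is laid on them in single-point calculations. This step's barrier is 2.7 kcal/mol in the gas phase and 4.3 kcal/mol in a conductor-like polarizable continuum model of acetonitrile, and the shift is +1.6 kcal/mol. With 101 steps of this class counted, the median shift of the barrier is +1.3 kcal/mol; eight of ten lie between +0.9 kcal/mol and +1.7 kcal/mol; this step, itself counted, lies within that span. Turning to a further step of this class, add 1.3 kcal/mol to the value in the gas phase, and the result estimates that step's barrier in the conductor-like model of acetonitrile; that estimate has a margin of 0.4 kcal/mol, the span's greatest distance from the median; such a margin leaves the continuum model's own error aside. Taking this step as the case, 2.7 kcal/mol plus 1.3 kcal/mol is 4.0 kcal/mol, beside 4.3 kcal/mol computed in the conductor-like model of acetonitrile; the gap, 0.3 kcal/mol, lies inside the margin; had nothing been added, 1.6 kcal/mol would lie between the two.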